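What changes in the bonds of this step, and how does its computed barrier stand within its class?

In `C[Si](C)(C)[C:7]1=[C:3](Cl)[C@H:1]2CC[C@@H:4]1[C:8]2=[O:2]>>C[Si](C)(C)[C:7]1=[CH:4]CC[CH:1]=[C:3]1Cl.[C-:8]#[O+:2]`, the carbonyl carbon C8 carries O2 and is a one-atom bridge between C1 and C4, each of which bears one hydrogen. As drawn, from left to right, this step is a cheletropic loss of carbon monoxide from a cyclic ketone to a diene.

Next to these two bridgehead carbons lie C3, which bears chlorine, and C7, which bears the trimethylsilyl group. C3 is bonded to C1, C7 is bonded to C4, and C3 and C7 share a double bond. Two methylene carbons link C1 and C4 on the other side, and the bicyclic ketone contains a six-membered carbon ring made up of C1, C3, C7, C4 and these two methylene carbons. Two bonds break, C1-C8 and C4-C8, and C8 leaves with O2 as carbon monoxide, drawn with a triple bond, a negative formal charge on C8 and a positive one on O2. In the diene `C[Si](C)(C)[C:7]1=[CH:4]CC[CH:1]=[C:3]1Cl`, C1-C3 and C7-C4 rise to double bonds and C3-C7 drops to a single bond.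

As its zero a barrier has the reactant at its lowest located minimum; the structures are the gas-phase ones throughout, and a solvent model is laid on them in single-point calculations; barriers are told in electronic energy, at B3LYP-D3(BJ)/def2-SVP. In the gas phase this step's barrier is 34.5 kcal/mol; in a conductor-like polarizable continuum model of toluene it is 35.4 kcal/mol; the shift with the change of medium is +0.9 kcal/mol. In the class as counted, 453 steps, the same change of medium shifts the barrier by +1.1 kcal/mol in the median, and by +0.6 kcal/mol to +1.4 kcal/mol in eight of ten; this step belongs to those counted and lies within that span. For a further step that belongs to this class, the estimate of the barrier in the conductor-like model of toluene is the value in the gas phase plus 1.1 kcal/mol, in most cases within 0.5 kcal/mol (so far does the span reach from its median); the margin is as wide as the shift scatters in the class and says nothing of a model's accuracy. On the present step 34.5 kcal/mol plus 1.1 kcal/mol comes out at 35.6 kcal/mol, and the calculation in the conductor-like model of toluene has 35.4 kcal/mol, so that 0.2 kcal/mol lies between the two, inside the margin; had nothing been added, 0.9 kcal/mol would lie between the two.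

How often such an estimate holds was counted on some computed cases of the class; for further cases it may hold less often.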